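Notes to self, reading the structures as drawn. On the alkene, `CS[CH:6]=[CH2:1]`, a methylthio group sits on C6, joined through its sulfur, and C6 also carries one hydrogen. C1, at the other end of the double bond, is an unsubstituted methylene. On the other partner, `C[C:5]#[N+:3][CH2-:2]`, a methyl group sits on C5, and C2 is an unsubstituted methylene end. That partner is a chain of three heavy atoms, C2, N3, C5, with the methyl group hanging off its far end. C2 bears the formal negative charge, N3 bears the formal positive charge, and N3 and C5 are drawn with a triple bond between them. So each partner brings one substituted reacting carbon and one that carries hydrogens alone.

The whole event as drawn: `C[C:5]#[N+:3][CH2-:2].CS[CH:6]=[CH2:1]>>CS[C@@H:6]1[CH2:2][N:3]=[C:5](C)[CH2:1]1`. Two bonds form in this one step. The new bond C5-C1 joins the methyl-bearing carbon of the chain to the methylene of the alkene, the new bond C2-C6 joins the methylene end of the chain to the sulfur-bearing carbon, and C1-C6 drops to a single bond.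

The product, `CS[C@@H:6]1[CH2:2][N:3]=[C:5](C)[CH2:1]1`, is a five-membered ring with one nitrogen in it. Going round it: N3, C5, C1, C6, C2, and back to N3. Its one double bond lies between N3 and C5, and the formal charges are gone. The methyl group stays on C5. The methylthio group stays on C6, now a ring carbon with one hydrogen, drawn with a defined configuration. C1 and C2 are both ring methylenes, C1 between C5 and C6, and C2 between C6 and N3. The two substituents thus end up on ring carbons with C1 lying between them.

For this reaction's class there is a card, counted over 30 reactions that we computed ourselves; as drawn, each is a 1,3-dipolar cycloaddition of a nitrile ylide to an alkene, and each has a path that joins its two ends; all of them are computed here along the path that bonds the substituted carbon of the alkene to the ylide carbon of the dipole, and pair a nitrile ylide with a 1,1-disubstituted alkene or a monosubstituted alkene. The level is ωB97M-V/def2-TZVP//B3LYP-D3(BJ)/def2-SVP in the gas phase, the energies are electronic, and a barrier counts from the separated molecules. From -1.1 kcal/mol to 11.5 kcal/mol run the middle eight tenths of the card's barriers; the median of all is 5.5 kcal/mol. The card's test on itself: each member is left out in turn and given the median of the others; the mean absolute error is 4.8 kcal/mol, and 17% of the estimates lie within two kcal/mol. The card's estimate for this reaction, made without it, comes to 5.0 kcal/mol. Computed for this reaction itself, the barrier is 8.8 kcal/mol. This barrier lies inside the span in which eight of ten of the card's barriers lie. The estimate missed by 3.8 kcal/mol, too low; that is smaller than the card's mean error of 4.8 kcal/mol. At the saddle point, C5-C1: between 2.30 Å and 2.39 Å in eight of ten of the card's reactions, 2.34 Å by the card's estimate, 2.34 Å in the calculation; C2-C6: between 2.47 Å and 2.79 Å in eight of ten of the card's reactions, 2.59 Å by the card's estimate, 2.52 Å in the calculation. As judged by how far its bonds have changed, the saddle point is early.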